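The ring of atoms in which the bonds change is the six-membered one on the left of this reaction: `O=[S@@:3]1[CH2:7][CH:2]=[CH:9][C@@H:4](c2ccoc2)[O:1]1>>O=[S:3]=[O:1].c1cc(/[CH:4]=[CH:9]/[CH:2]=[CH2:7])co1`.

The step drawn here, read from left to right, is a retro-hetero-Diels-Alder loss of sulfur dioxide from a sultine to a diene.

What stands on the left? One molecule, the sultine `O=[S@@:3]1[CH2:7][CH:2]=[CH:9][C@@H:4](c2ccoc2)[O:1]1`. Its ring runs from S3 through the methylene carbon C7 to C2 and C9, which share a double bond, and on through C4 and O1 back to S3.

What stands on the right? Two molecules: sulfur dioxide `O=S=O` and the diene `[CH2:7]=[CH:2]/[CH:9]=[CH:4]/c1ccoc1`, an open chain of the four carbons C7, C2, C9 and C4.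

Which bonds are gone? Two bonds break: C7-S3, between the sulfur and the methylene carbon, and C4-O1, between the ring oxygen and the carbon that bears the furan ring. These two cuts part the ring into a piece of S3 and O1 and a piece of four carbons.

Which bonds are new? No pair of atoms unbonded on the left is bonded on the right. The new feature is bond order: C7-C2 rises to a double bond, C9-C4 rises to a double bond, and O1-S3 rises to a double bond, while C2-C9 drops to a single bond.

What sits at the reacting atoms? C4 carries the furan ring, attached through its beta carbon, and S3 carries a second oxygen by a double bond. Both are stereocentres as drawn on the left. On the right, the furan ring and C2 stand trans across C9-C4.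

The class is one in which one molecule becomes two; the two reaction energies told here are taken between the separate, relaxed molecules of the two sides, as the product side's energy less the reactant side's; the geometries, the harmonic frequencies and the energies all come from one level, B3LYP-D3(BJ)/def2-SVP in the gas phase; 298.15 K, every species an ideal gas at 1 atm.

This step's reaction energy is 8.7 kcal/mol in electronic energy and -7.2 kcal/mol in free energy: a correction of -15.9 kcal/mol.

By itself the entropy term is -13.7 kcal/mol: each of the two products has translation and rotation of its own, where the one reactant had a single share; zero-point energy and thermal enthalpy make up the other -2.2 kcal/mol of the correction.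

For the 8,144 computed steps of whatever class in which one molecule becomes two, the largest with 24 non-hydrogen atoms, the median of the corrections is -15.1 kcal/mol and four in five fall between -17.1 kcal/mol and -13.3 kcal/mol; for a step whose class is not counted, that gives: electronic reaction energy less 15.1 kcal/mol, margin 2.0 kcal/mol. That margin comes from the steps counted, most of which lose a small molecule, and does not hold for every class: many steps that split a molecule take off about 18 kcal/mol.

Counting this class alone, 326 steps give a median correction of -16.3 kcal/mol, four in five between -17.0 kcal/mol and -15.7 kcal/mol; this step lies inside that range.

For a further step of the class: take 16.3 kcal/mol off its electronic reaction energy to obtain the one in free energy; margin 0.7 kcal/mol (how far that range reaches from its median); what the margin covers is the correction's spread, not the error of a reaction energy.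

Worked on this step, the rule by the count of molecules gives -6.4 kcal/mol; computed: -7.2 kcal/mol; 0.8 kcal/mol apart, inside the count's margin of 2.0 kcal/mol.

The class's rule on this step: 8.7 kcal/mol less 16.3 kcal/mol gives -7.6 kcal/mol, 0.4 kcal/mol from the computed -7.2 kcal/mol, inside the class's margin of 0.7 kcal/mol; on this step the class's rule is the closer of the two.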